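Look at what sits on the reacting atoms in this reaction: `c1coc([C:5]2=[CH:4][C@@H:8]3O[C@H:9]2[CH:3]=[CH:6]3)n1>>o1[cH:9][cH:3][cH:6][cH:8]1.c1coc([C:5]#[CH:4])n1`. C5 carries the one substituent of the reactant, an oxazole ring joined through the carbon that stands between its oxygen and its nitrogen. C4, the double-bond partner of C5, carries a hydrogen, and so do C3 and C6, the two carbons of the other double bond. C8 and C9 are the bridgeheads: each holds one hydrogen, and a single oxygen atom bridges them. Which neighbours does each bridgehead have? C8 is bonded to C4 and C6, and C9 is bonded to C5 and C3. You can therefore trace a six-membered carbon ring through C4, C5, C9, C3, C6 and C8, with the oxygen linking C8 and C9 across it.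

Now read the right-hand side. What has become of the oxygen? It stands in a five-membered ring with C9, C3, C6 and C8, and that ring is furan, with no substituent. And the oxazole ring? It stays on C5, which now forms a terminal alkyne with C4. So which bonds must go? C9-C5 breaks and C8-C4 breaks, no bond forms, and one molecule becomes two. What happens to the bonds that stay? C4-C5 becomes a triple bond. In the other fragment, C9-C3 rises to a double bond, C6-C8 rises to a double bond, and C3-C6 drops to a single bond. The two carbon-oxygen bonds at C8 and C9 stand in both the reactant and furan, and the oxazole ring keeps all its bonds as drawn.

No structure was relaxed in a solvent: each number there rests on single points at the gas-phase geometries and is set against the gas phase; energies are electronic, at B3LYP-D3(BJ)/def2-SVP, the barrier counted from the minimum at the reactant end of the path; 0.5 kcal/mol or less counts as about the same. For the break of C9-C5 and C8-C4, the calculation gives a barrier of 35.8 kcal/mol in the gas phase. For acetonitrile, the conductor-like model raises the barrier by 0.8 kcal/mol; SMD raises it by 1.5 kcal/mol. For toluene, the conductor-like model raises the barrier by 0.4 kcal/mol; SMD raises it by 1.3 kcal/mol: the first counts as about the same as in the gas phase. Acetonitrile and toluene leave the barrier about where the other does, 0.4 kcal/mol apart, both in the conductor-like model. By charge is meant the IAO charge. The labelled atoms are the bridgeheads C8 and C9 and the four doubly bonded carbons C3, C4, C5 and C6 of the reactant: C9-C5 and C8-C4 break, C9-C3 and C6-C8 rise to double bonds, C4-C5 becomes a triple bond, and C3-C6 drops to a single bond. At the transition state the labelled atoms bear about as much charge, signs aside, as at the reactant end of the path. Of every 100 steps computed alike whose labelled atoms bear about as much charge, signs aside, at the transition state, acetonitrile in the conductor-like model lowers the barrier in 51, leaves it about the same in 33 and raises it in 16: this step is one of the 16 with the higher barrier; in SMD acetonitrile raises this step's barrier.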